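Note to self, the step in question: `C/[C:5](c1ccc([N+](=O)[O-])cc1)=[S+:9]\[O-:3].CC(=O)[C:6]#[CH:4]>>CC(=O)[C:6]1=[CH:4][O:3][S:9][C@@:5]1(C)c1ccc([N+](=O)[O-])cc1`.

The forecaster pictured the sulfine as a three-atom dipole running from C5 through S9 to O3. It pictured C4 and C6 as the two-carbon component that the dipole would add across. The step drawn here, read from left to right, is a 1,3-dipolar cycloaddition of a sulfine (a thiocarbonyl oxide) to an alkyne. Partner A is `C/[C:5](=[S+:9]\[O-:3])c1ccc([N+](=O)[O-])cc1`, which bears O3, C5 and S9, and partner B is `[CH:4]#[C:6]C(C)=O`, which bears C4 and C6.

Now what the drawings alone give. In partner A, C5 carries a methyl group and a para-nitrophenyl group, and S9 links C5 to O3. In partner B, C6 carries the acetyl group and C4 is the terminal carbon with its hydrogen. The new bonds are C5-C6 and O3-C4, and the ring drawn in the product has five atoms: C5, C6, C4, O3 and S9. C5-S9 drops to a single bond, and the triple bond C6-C4 is drawn as a double bond in the product. C5 ends up quaternary, bound to S9, C6, the methyl carbon and the aryl ring.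

The forecaster reasoned that O3 would be the most nucleophilic site of the sulfine. It reasoned that C4 would be the electrophilic carbon, the beta position of the acetyl-activated triple bond. From that pairing one would expect O3-C4 to be fairly short at the transition state. The forecaster expected C5-C6 to stay considerably longer, since it would join the carbon that becomes quaternary to the carbon bearing the acetyl group. The forecaster expected the para-nitro group to dampen the nucleophilicity of the dipole. It expected the methyl and aryl groups on C5 to make closing C5-C6 costlier, and both effects should push the barrier up. The forecaster reasoned that the acetyl-bearing triple bond would pull the other way as a strongly activated dipolarophile with a low-lying acceptor orbital. The forecaster judged that these opposing pulls should meet in one figure for the barrier. It reasoned that trading two pi bonds for two sigma bonds and a ring should release enough energy to keep the transition state from being late. It concluded that the ring should be only partly formed there and that the transition state would be central.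

Now the saddle point itself. The optimised structure has a C5-C6 distance of 2.55 Å at the transition state. The forecast of 2.45 Å for C5-C6 came out 0.10 Å too short, which counts as a hit. For scale, the closed ring has a C5-C6 distance of 1.53 Å at the product end of the path.

The other new bond, back in the saddle-point structure: there the calculation has an O3-C4 distance of 1.85 Å at the transition state. The forecast of 1.98 Å for O3-C4 came out 0.13 Å too long, which counts as a hit. In the closed ring this pair of atoms stands at an O3-C4 distance of 1.33 Å at the product end of the path.

Next the electrons. Bond orders are Wiberg bond orders in the IAO basis and charges are IAO charges, at B3LYP-D3(BJ)/def2-SVP. The two new contacts carry C5-C6 with a bond order of 0.19 at the transition state and O3-C4 with a bond order of 0.46. The three bonds already present in the drawings carry C5-S9 with a bond order of 1.31, C6-C4 with a bond order of 2.36 and S9-O3 with a bond order of 1.08.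

Then the charge between the two molecules. Partner A has given up 0.10 e of charge at the transition state, and partner B has taken up 0.10 e of charge at the transition state. Atom by atom, the calculation sets a charge of -0.78 e on O3 at the reactant end of the path beside a charge of -0.62 e on O3 at the transition state. On partner A's carbon the pair is a charge of -0.18 e on C5 at the reactant end of the path and a charge of -0.09 e on C5 at the transition state. On partner B, a charge of -0.14 e on C4 at the reactant end of the path stands beside a charge of -0.07 e on C4 at the transition state, and the acetyl-bearing carbon has a charge of -0.10 e on C6 at the reactant end of the path beside a charge of -0.14 e on C6 at the transition state.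

Back to the two new bonds, now as a share of their whole change. C5-C6 stands at 19% of its change in bond order, and O3-C4 stands at 39% of its change in bond order. The two forming bonds have made 29% of their change in bond order on average. The blind forecast that the transition state would be central does not hold: the saddle point is early.

That leaves the energies. Unless something else is named, an energy here is an electronic energy at ωB97M-V/def2-TZVP on geometries from B3LYP-D3(BJ)/def2-SVP in the gas phase, and a barrier is counted from the separated molecules. For the whole step the calculation gives a reaction energy of -55.2 kcal/mol in electronic energy between the separate, relaxed molecules of the two sides at ωB97M-V/def2-TZVP//B3LYP-D3(BJ)/def2-SVP in the gas phase.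

How high is the climb on the way there? The saddle point stands at a 16.0 kcal/mol barrier in electronic energy above the separated molecules at ωB97M-V/def2-TZVP//B3LYP-D3(BJ)/def2-SVP in the gas phase. The blind forecast of 20.0 kcal/mol for the barrier in electronic energy above the separated molecules at ωB97M-V/def2-TZVP//B3LYP-D3(BJ)/def2-SVP in the gas phase came out 4.0 kcal/mol too high.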